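The ring of atoms in which the bonds change is read from the reaction as drawn: `C/[N+:1]([O-:6])=[CH:3]/C#N.COC(=O)[C:9]#[N:7]>>COC(=O)[C:9]1=[N:7][C@@H:3](C#N)[N:1](C)[O:6]1`.

The step drawn here, read from left to right, is a 1,3-dipolar cycloaddition of a nitrone to a nitrile.

Which atoms make up that ring? At the saddle point the reacting atoms form a ring of five: O6, N1 and C3 of the nitrone, and N7 and C9 of the nitrile.

What does the nitrone hold at these atoms? In `C/[N+:1]([O-:6])=[CH:3]/C#N`, C3 is joined to N1 by a double bond. N1 carries a formal positive charge, a methyl group and O6, and O6 carries a formal negative charge. C3 bears one hydrogen and a cyano group.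

What does the nitrile hold? In `COC(=O)[C:9]#[N:7]`, C9 and N7 share a triple bond. N7 is the end of the molecule and bears nothing else. C9 bears the ester group, a methyl ester joined through its carbonyl carbon.

Which of the two carbon-nitrogen triple bonds in the drawing reacts? The labels settle this: it is N7-C9. The cyano group on C3 stands unchanged on both sides of the arrow.

Which bonds change? C3-N7 forms, and O6-C9 forms. C3-N1 drops to a single bond. N7-C9 drops from a triple bond to a double bond. N1-O6 is drawn as a single bond on both sides.

What is new in the product? In `COC(=O)[C:9]1=[N:7][C@@H:3](C#N)[N:1](C)[O:6]1`, the two new bonds close a ring through O6, N1, C3, N7 and C9, and the formal charges are gone. C3 now bears N7, N1, its hydrogen and its cyano group, and it is a stereocentre with one configuration drawn. C9 now bears O6, the ester group and its double bond to N7.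

In this class two molecules meet at the saddle point; level, geometries and harmonic frequencies: B3LYP-D3(BJ)/def2-SVP; ideal gases, 298.15 K, 1 atm each; barriers count from the separated molecules.

Added here are the changes in zero-point energy and thermal enthalpy and the entropy term, which is minus the temperature times the change in entropy.

12.3 kcal/mol in electronic energy, 25.8 kcal/mol in free energy: a correction of +13.5 kcal/mol.

By itself the entropy term is +13.0 kcal/mol: two molecules that moved freely are one unit at the saddle point, and that motion is now vibration.

49 reactions counted for the class: a median correction of +14.1 kcal/mol, four in five between +13.5 kcal/mol and +14.8 kcal/mol; here it lies at the lower end of that range.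

Among these reactions a correction of +14.1 kcal/mol brought the electronic barrier to the one in free energy, within a margin of 0.7 kcal/mol, in at least four cases in five.

For this reaction the sum is 26.4 kcal/mol, the computed barrier 25.8 kcal/mol: a gap of 0.6 kcal/mol, inside the margin.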